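The diene `[CH2:7]=[CH:5][C:1](=[CH2:6])CC` carries an ethyl group on C1, the inner carbon that is joined to the methylene end C6. Its other inner carbon, C5, bears only hydrogen and leads to the methylene end C7. The dienophile `[CH2:4]=[C:2](Cl)C=O` has a chlorine and an aldehyde group on the same carbon, C2, while C4 is a plain methylene end. In this step C7-C4 forms and C6-C2 forms, so a six-membered carbon ring closes. The product `CC[C:1]1=[CH:5][CH2:7][CH2:4][C@:2](Cl)(C=O)[CH2:6]1` keeps one ring double bond, between C1 and C5, and C2 becomes a carbon with four non-hydrogen neighbours.

The forecaster reasoned that chlorine and aldehyde both pull electron density out of the double bond of the dienophile, so that the climb should lie below that of a plain alkene. It reasoned that the ethyl group would help the diene somewhat. The forecaster judged that the orientation asked for here is not the best pairing of the ends, and it expected the exo approach to add a further cost. For the reaction energy the forecaster argued that trading two pi bonds for two sigma bonds should release a good deal of energy, and it thought that the newly substituted C2 would take some of that back.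

Before any value, the convention: energies are given in electronic energy at ωB97M-V/def2-TZVP//B3LYP-D3(BJ)/def2-SVP in the gas phase, unless something else is named, and a barrier is counted from the separated molecules. For this exo saddle point, with its ring of six reacting atoms, the calculation finds a barrier in electronic energy above the separated molecules at ωB97M-V/def2-TZVP//B3LYP-D3(BJ)/def2-SVP in the gas phase that comes to 16.0 kcal/mol. The blind forecast of 19.0 kcal/mol for the barrier in electronic energy above the separated molecules at ωB97M-V/def2-TZVP//B3LYP-D3(BJ)/def2-SVP in the gas phase was 3.0 kcal/mol too high. On the energy of the whole step, the blind forecast of -37.0 kcal/mol for the reaction energy in electronic energy between the separate, relaxed molecules of the two sides at ωB97M-V/def2-TZVP//B3LYP-D3(BJ)/def2-SVP in the gas phase was 12.5 kcal/mol too high.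

That bare value is one of several ways to quote the same saddle point. As a start, going from electronic energy to electronic energy with zero-point energy at B3LYP-D3(BJ)/def2-SVP in the gas phase raises the barrier, counted from the separated molecules, by 1.5 kcal/mol. Next, going from electronic energy to enthalpy at B3LYP-D3(BJ)/def2-SVP in the gas phase moves the barrier, counted from the separated molecules, by 1.0 kcal/mol, which counts as about the same. The free energy is another matter, and here the same saddle point shows a barrier in free energy (harmonic, 1 atm) above the separated molecules at ωB97M-V/def2-TZVP//B3LYP-D3(BJ)/def2-SVP in the gas phase that comes to 30.1 kcal/mol. With the soft vibrations handled differently, going from electronic energy to free energy (low modes after Grimme, 1 atm) at B3LYP-D3(BJ)/def2-SVP in the gas phase raises the barrier, counted from the separated molecules, by 15.0 kcal/mol. The standard state of a free energy for dissolved species is a fixed reference concentration of one mole per litre for every species, in place of a reference gas pressure. Quoted that way, the saddle point has a barrier in free energy (harmonic, 1 M) above the separated molecules at ωB97M-V/def2-TZVP//B3LYP-D3(BJ)/def2-SVP in the gas phase that comes to 28.2 kcal/mol. With both changes applied it has a barrier in free energy (low modes after Grimme, 1 M) above the separated molecules at ωB97M-V/def2-TZVP//B3LYP-D3(BJ)/def2-SVP in the gas phase that comes to 29.1 kcal/mol.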